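Student: How close can somebody get to the transition state of this ring opening who has only the drawn structures?

Let us begin with what the forecaster could see, and what was hidden. It saw the reactant `N[C@@H:8]1[O:3][CH2:2][C@H:1]1O`, a ring of four atoms made of C8, O3, C2 and C1, with an amino group on C8 and a hydroxy group on C1. It saw the products `N[CH:8]=[O:3]` and `[CH2:2]=[CH:1]O`, and it was told which bonds change: C8-C1 breaks and C2-O3 breaks, while C8-O3 rises to a double bond and C1-C2 rises to a double bond. It saw no energy, no distance and no charge.

The forecaster reasoned that a splitting of this kind would be costly in a plain ring, since two single bonds would have to give way with little new bonding in return. It expected the substituents to ease this. The forecaster argued that the positive character arising at C8 would be spread over the neighbouring nitrogen and oxygen, and that the hydroxy group would support the negative character arising at C1. The forecaster concluded that C8-C1 should be stretched a great deal at the saddle point, while it expected C2-O3 to be stretched to a smaller degree. The forecaster thought that the stable products would pull the saddle point toward the reactant side, and it judged that the stretched C8-C1 bond would push it the other way. Weighing both bonds, it guessed a position midway along the path. For the barrier it expected a value below that of the plain ring yet still demanding.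

Now to the geometry. The carbon-carbon bond of the ring starts with a C8-C1 distance of 1.55 Å at the reactant end of the path, and the optimised saddle point has a C8-C1 distance of 2.17 Å at the transition state. The forecast of 2.30 Å for C8-C1 was 0.13 Å too long, which counts as a hit. The carbon-oxygen bond begins with a C2-O3 distance of 1.43 Å at the reactant end of the path and reaches a C2-O3 distance of 1.78 Å at the transition state. On this second distance, the forecast of 1.85 Å for C2-O3 was 0.07 Å too long, which counts as a hit.

Next comes the height of the climb. A word on convention: energies are given in electronic energy at B3LYP-D3(BJ)/def2-SVP in the gas phase, unless something else is named, and a barrier is counted from the minimum at the reactant end of the path. The calculation finds a barrier of 48.8 kcal/mol in electronic energy above the minimum at the reactant end of the path at B3LYP-D3(BJ)/def2-SVP in the gas phase. As for that figure, the blind forecast of 45.0 kcal/mol for the barrier in electronic energy above the minimum at the reactant end of the path at B3LYP-D3(BJ)/def2-SVP in the gas phase was 3.8 kcal/mol too low.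

What remains is where on the path the saddle point lies. For this we need bond orders, and the charges are IAO charges and the bond orders are of Wiberg's kind, in the IAO basis. Bond by bond, C8-C1 has covered 65% of the way to its product bond order at the transition state, and C2-O3 has covered 48% of the way to its product bond order. In the computed structure on average the two breaking bonds stand at 57% of their change in bond order. Concerning the position, the blind forecast that the transition state would be central holds: the saddle point is central.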